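Notes to self on the insertion of `C[C:4](N)=[O:5]` into `C[CH:3]1C[N:1]1O`, giving `C[CH:3]1C[N:1](O)[C:4](C)(N)[O:5]1`. On seeing the structures, the forecaster thought of a three-membered ring that would open while the amide carbonyl slips in between its carbon and its nitrogen. The forecaster reasoned that the methyl group on C3 should steady positive charge growing at C3 as C3-N1 stretches. It reasoned that the hydroxyl group on N1 would help N1 take up negative charge, and that N1 would keep a lone pair for the attack on C4. On the amide side, the forecaster argued that the amino group on C4 would feed into the carbonyl and should leave C4 a poor electrophile. The forecaster thought that both this and the packed new quaternary centre would push the barrier up. It reasoned that relief from opening the small ring should help, but that this help would arrive only once C3-N1 is largely gone. From that the forecaster expected a high barrier. For the geometry, the forecaster pictured C3-N1 as stretched past a normal bond but not gone, and it expected the new N1-C4 contact to be somewhat longer than that. With breaking and making thought to be in rough balance, the forecaster expected a central transition state.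

What I can read off the drawings myself: N1-C4 forms, C3-O5 forms, C3-N1 breaks, and C4-O5 drops to a single bond. The product is one molecule with a five-membered ring. The reacting atoms at the saddle point form a ring of four atoms.

The RGD1 data set gives the saddle point and the energies: electronic energies at B3LYP-D3/TZVP in the gas phase, each side as the set optimised it, each molecule on its own. Ours, on the set's geometries, are the bond orders (Wiberg, IAO basis) and the IAO charges, at B3LYP-D3(BJ)/def2-SVP. The set assigned the saddle point to this reaction with a trained classifier, and it reports no path followed from it at a DFT level.

Geometry comes up next in my notes, beginning with the ring bond that opens. The optimised saddle point has C3-N1 measuring 2.05 Å at the transition state. The forecast of 2.05 Å for C3-N1 was exactly right, which counts as a hit. Next the nitrogen-to-carbonyl-carbon contact, where the structure shows N1-C4 measuring 1.55 Å. On that distance, the forecast of 2.15 Å for N1-C4 was 0.60 Å too long. The oxygen end of the amide is worth writing down too: the calculation finds C3-O5 measuring 2.47 Å.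

Bond orders tell how much of each bond is there. In the computed picture, the bond order of C3-O5 at the transition state, 0.22, is smaller than that of N1-C4, 0.77. The opening ring bond keeps a bond order of 0.44 for C3-N1 at the transition state, and the carbonyl shows a bond order of 1.24 for C4-O5.

Turned into shares of the change: N1-C4 has made 80% of its change in bond order, and C3-N1 has made 56% of its change in bond order. For the oxygen contact, C3-O5 has made 24% of its change in bond order. As one figure for the three, on average the three forming and breaking bonds stand at 53% of their change in bond order. Regarding the position of the saddle point, the blind forecast that the transition state would be central holds: the transition state is central.

Now the energies. The overall balance of the step is a reaction energy of -13.2 kcal/mol. For the back reaction the data set has a reverse barrier above the product that comes to 64.0 kcal/mol. In the forward direction there is a 50.9 kcal/mol barrier above the separate reactants. On the height, the blind forecast of 38.0 kcal/mol for the barrier was 12.9 kcal/mol too low.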